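What happens when the diazo compound and the alkyne react in `COc1ccc([CH:1]=[N+:4]=[N-:9])cc1.FC(F)(F)[C:5]#[CH:6]>>COc1ccc([C@H:1]2[N:4]=[N:9][CH:6]=[C:5]2C(F)(F)F)cc1`, and how high is the barrier?

Start with the ring of five atoms that the reacting atoms form at the saddle point: C1, N4, N9, C6 and C5, in that sequence around the ring. Every bond that changes is an edge of this ring. Three of its atoms come from the diazo compound and two from the alkyne.

Now take each partner as drawn. In `COc1ccc([CH:1]=[N+:4]=[N-:9])cc1`, C1 carries one hydrogen and a para-methoxyphenyl group, and a double bond joins it to N4. N4 bears a formal positive charge, and N9, at the end of the chain, bears a formal negative one. In `[CH:6]#[C:5]C(F)(F)F`, a triple bond joins C5 and C6; C5 carries the trifluoromethyl group and C6 carries a hydrogen.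

Next, read across the arrow to `COc1ccc([C@H:1]2[N:4]=[N:9][CH:6]=[C:5]2C(F)(F)F)cc1`. C1 is now bonded to C5, and N9 is bonded to C6, so two bonds form, and they form in the same step. C1-N4 drops to a single bond. C5-C6 is drawn as a triple bond in the alkyne and as a double bond in the product. N4-N9 is drawn as a double bond on both sides of the arrow.

Trace the pairing with care, please. The carbon with the para-methoxyphenyl group bonds to the carbon with the trifluoromethyl group, so these two substituents stand on neighbouring atoms of the product ring. C1 keeps its hydrogen and has four different neighbours. Every atom of the two reactants is present in the product.

Energies are electronic, at B3LYP-D3(BJ)/def2-SVP; the barrier is counted from the complex of the two partners; each number in a solvent rests on single points at the gas-phase geometries and is set against the gas phase; 0.5 kcal/mol or less counts as about the same.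

For this step, the calculation finds a barrier of 12.1 kcal/mol in the gas phase.

In the conductor-like model acetonitrile raises the barrier by 0.1 kcal/mol and toluene raises it by 0.1 kcal/mol: both count as about the same as in the gas phase.

In SMD acetonitrile raises the barrier by 0.1 kcal/mol and toluene raises it by 0.1 kcal/mol: both count as about the same as in the gas phase.

For each solvent the two continuum models, the conductor-like one and SMD, give barriers within 0.5 kcal/mol of each other.

The charges are IAO charges.

The labelled atoms are C1, the carbon with the para-methoxyphenyl group, N4 and N9 of the diazo group, and C5 and C6 of the alkyne; at them C1-C5 and N9-C6 form, C1-N4 drops to a single bond, and C5-C6 is drawn triple in the alkyne and double in the product.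

Signs aside, the labelled atoms bear 0.14 e less charge at the transition state than at the reactant end of the path.

Take 100 steps computed alike whose labelled atoms bear over 0.10 e less charge, signs aside, at the transition state: acetonitrile in the conductor-like model lowers the barrier in 31 of them, leaves it about the same in 36 and raises it in 33; this step is among the 36 with about the same barrier; in SMD acetonitrile leaves this step's barrier about the same.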